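On seeing `Fc1c(F)c(F)c([N:4]=[N+:8]=[N-:5])c(F)c1F.C/[CH:2]=[CH:1]/C=O>>C[C@@H:2]1[N:5]=[N:8][N:4](c2c(F)c(F)c(F)c(F)c2F)[C@H:1]1C=O`, the forecaster reasoned that the fluorinated aryl ring would sap the azide's power to donate electrons.

As drawn, from left to right, this step is a 1,3-dipolar cycloaddition of an azide to an alkene.

Partner A is `[N-:5]=[N+:8]=[N:4]c1c(F)c(F)c(F)c(F)c1F`, which bears N4, N5 and N8, and partner B is `C/[CH:2]=[CH:1]/C=O`, which bears C1 and C2. In partner A, N4 carries the pentafluorophenyl ring, N8 stands in the middle of the chain and N5 is its terminal atom. In partner B, C1 carries the aldehyde group and C2 carries the methyl group. Reading the drawing, N4-C1 and N5-C2 form, while C1-C2 drops to a single bond and N4-N8 drops to a single bond. The product holds a five-membered ring of three nitrogens and two carbons, with the aryl ring on N4, the aldehyde group on C1 and the methyl group on C2.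

The forecaster expected the filled orbital of the azide to feed the empty orbital of partner B. It reasoned that this empty orbital would be larger at C2 than at C1. It also mistook the terminal N5 for the more nucleophilic end, which in an azide is the substituted nitrogen, and reasoned that N5 would bond to C2. The substituted N4 would then bond to C1. From this the forecaster expected N5-C2 to be the shorter of the two forming bonds at the transition state. The forecaster judged the transition state to be early, with weak bonding there and an exothermic ring closure ahead. The forecaster argued that the azide would have to bend on the way up while the alkene pi bond stayed largely intact. It expected the weakened donor strength of the fluorinated azide to push the barrier up further.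

Now to the calculation, and to the shape of the saddle point. The optimised structure has a single imaginary frequency of 371i cm-1, and the path runs in one stage. Take the new bond at the aryl-bearing nitrogen: the calculation has N4-C1 at 2.15 Å at the transition state. The forecast of 2.36 Å for N4-C1 is 0.21 Å longer than the calculated value. The new bond at the terminal nitrogen comes out at N5-C2 at 2.02 Å. The forecast of 2.20 Å for N5-C2 is 0.18 Å longer than the calculated value. The finished ring has N4-C1 at 1.46 Å at the product end of the path and N5-C2 at 1.49 Å.

How far have the bonds come at the saddle point? Here bond orders are Wiberg bond orders in the IAO basis, at B3LYP-D3(BJ)/def2-SVP. The new bonds stand at an N4-C1 bond order of 0.30 at the transition state and an N5-C2 bond order of 0.44. The old bonds stand at a C1-C2 bond order of 1.41 and an N4-N8 bond order of 1.36. N4-C1 stands at 31% of its change in bond order, and N5-C2 stands at 45% of its change in bond order. The two forming bonds have made 38% of their change in bond order on average. The blind forecast that the transition state would be early holds: this is an early transition state.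

Next comes the price of reaching that shape. Unless something else is named, an energy here is an electronic energy at ωB97M-V/def2-TZVP on geometries from B3LYP-D3(BJ)/def2-SVP in the gas phase and a barrier is counted from the complex of the two partners. Partner A needs 24.5 kcal/mol of electronic energy to distort partner A into its transition-state shape at B3LYP-D3(BJ)/def2-SVP in the gas phase. Partner B needs 8.7 kcal/mol of electronic energy to distort partner B into its transition-state shape at B3LYP-D3(BJ)/def2-SVP in the gas phase. Against these two costs stands an electronic interaction energy of -21.6 kcal/mol between the two distorted partners at the transition state at B3LYP-D3(BJ)/def2-SVP in the gas phase. The 24.5 kcal/mol of electronic energy to distort partner A, the 8.7 kcal/mol of electronic energy to distort partner B and the electronic interaction energy of -21.6 kcal/mol between them add up to the barrier of 11.6 kcal/mol in electronic energy above the separated molecules at B3LYP-D3(BJ)/def2-SVP in the gas phase. The ring closure as a whole comes with a -19.1 kcal/mol reaction energy between the minima at the two ends of the path, in electronic energy at ωB97M-V/def2-TZVP//B3LYP-D3(BJ)/def2-SVP in the gas phase. For the step itself, the calculation arrives at a 24.5 kcal/mol barrier above the complex of the two partners, in electronic energy at ωB97M-V/def2-TZVP//B3LYP-D3(BJ)/def2-SVP in the gas phase. The blind forecast of 18.5 kcal/mol for the barrier in electronic energy above the complex of the two partners at ωB97M-V/def2-TZVP//B3LYP-D3(BJ)/def2-SVP in the gas phase lies 6.0 kcal/mol under the calculated value.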